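`C1COC(/[C:7](=[CH:5]\COC[CH:9]=[CH2:4])[CH:8]=[CH2:6])O1`

The dioxolane ring stands on C7, and C7 is double-bonded to C5. C5 carries a methylene that leads through an oxygen and a second methylene to C9, and C9 is double-bonded to the terminal methylene C4. C7 also bears C8, which is double-bonded to the terminal methylene C6. The step as drawn runs `C1COC(/[C:7](=[CH:5]\COC[CH:9]=[CH2:4])[CH:8]=[CH2:6])O1>>C1COC([C:7]2=[CH:8][CH2:6][CH2:4][C@@H:9]3COC[C@H:5]32)O1`.

The step drawn here, read from left to right, is an intramolecular Diels-Alder reaction.

Two bonds form, C5-C9 and C6-C4. C7-C8 rises to a double bond, while C5-C7, C8-C6 and C9-C4 each drop to a single bond. The drawn product holds a five-membered ring with the oxygen in it, fused to a six-membered carbon ring.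

The forecaster reasoned that the C9-C4 double bond carried no activating group and that the dioxolane group on C7 was only weakly donating. It expected a barrier like that of an unactivated case, pushed up a little by the short tether in the trans path. The forecaster reasoned that the unsubstituted ends C6 and C4 could meet freely. It expected C6-C4 to change before C5-C9. The forecaster judged the reaction neither very exothermic nor impeded, so it expected a central transition state. It expected one stage, with both bonds forming in one continuous motion.

The level is B3LYP-D3(BJ)/def2-SVP in the gas phase and the energies are given in electronic energy, unless something else is named; a barrier is counted from the minimum at the reactant end of the path. By bond order is meant the Wiberg bond order in the IAO basis. Take the two forming bonds, C5-C9 and C6-C4: 4% into the stretch of the path in which the bonds change, the electronic energy at B3LYP-D3(BJ)/def2-SVP in the gas phase stands at 9.2 kcal/mol above the minimum at the reactant end of the path; C5-C9 is 2.57 Å long (bond order 0.07), C6-C4 is 2.82 Å long (0.06).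

Where does the transition state lie? The transition state comes at 45% of the stretch of the path in which the bonds change. As to where the saddle point falls, the blind forecast that the transition state would be central does not hold: judged by how far the bond changes have come, the transition state is early.

How high is the climb? The calculation gives a barrier of 16.4 kcal/mol in electronic energy above the minimum at the reactant end of the path at B3LYP-D3(BJ)/def2-SVP in the gas phase. Beside it stands a barrier of 20.3 kcal/mol in electronic energy above the minimum at the reactant end of the path at ωB97M-V/def2-TZVP//B3LYP-D3(BJ)/def2-SVP in the gas phase. For that barrier, the blind forecast of 26.0 kcal/mol for the barrier in electronic energy above the minimum at the reactant end of the path at B3LYP-D3(BJ)/def2-SVP in the gas phase came out 9.6 kcal/mol too high.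

The atoms to read at that height are again C5, C9, C6 and C4: 45% into the stretch of the path in which the bonds change, the electronic energy at B3LYP-D3(BJ)/def2-SVP in the gas phase stands at 16.4 kcal/mol above the minimum at the reactant end of the path; C5-C9 is 2.19 Å long (bond order 0.34), C6-C4 is 2.34 Å long (0.33). At 45% of that stretch the path is not yet at its end: the energy there lies 57.6 kcal/mol above the minimum at the product end of the path. The step has a reaction energy in electronic energy between the minima at the two ends of the path at B3LYP-D3(BJ)/def2-SVP in the gas phase that comes to -41.2 kcal/mol.

The blind forecast that C6-C4 would change before C5-C9 along the path stays open: the calculation does not settle it. In the count of stages, the forecast that the path would run in one stage holds: the path has a single stage.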